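Look at which groups stand beside the reacting atoms in the reaction as drawn: `Fc1ccc([C:6]2=[CH:2][C@H:4]3O[C@@H:3]2[CH:1]=[CH:7]3)cc1>>Fc1ccc(-[c:6]2[cH:2][cH:4]o[cH:3]2)cc1.[CH:7]#[CH:1]`.

As drawn, from left to right, this step is a retro-Diels-Alder loss of an alkyne from a 7-oxanorbornadiene to a furan.

What do you have on the left? One bicyclic molecule, `Fc1ccc([C:6]2=[CH:2][C@@H:4]3[CH:7]=[CH:1][C@H:3]2O3)cc1`, with C3 and C4 as its bridgeheads. An oxygen atom spans them, and each carries one hydrogen. One two-carbon bridge runs from C3 through C6 and C2 to C4, with a double bond between C6 and C2. A para-fluorophenyl group stands on C6, next to C3, while C2, next to C4, has a hydrogen. The other bridge is C1 and C7, joined by a double bond, with one hydrogen on each carbon.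

Which bonds go? C4-C7 and C3-C1 break. No new bond joins two atoms that were apart.

And what do you have on the right? Two molecules. One is `Fc1ccc(-[c:6]2[cH:2][cH:4]o[cH:3]2)cc1`, a furan whose five-membered ring holds the oxygen, C3, C6, C2 and C4, with the para-fluorophenyl group on C6. The other is `[CH:7]#[CH:1]`, ethyne, made of C1 and C7.

What happens to the bonds that stay? Draw the furan with alternating bonds: C4-C2 rises to a double bond, C6-C3 rises to a double bond, and C2-C6 drops to a single bond. C1-C7 rises to a triple bond.

In this class one molecule becomes two; both reaction energies are taken between the separate, relaxed molecules of the two sides, the reactant side's energy being taken off the product side's; energies, geometries and harmonic frequencies alike come from B3LYP-D3(BJ)/def2-SVP, gas phase.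

A correction of -4.2 kcal/mol leads from this step's reaction energy of 15.4 kcal/mol in electronic energy to 11.2 kcal/mol with zero-point energy.

Every vibration keeps some energy even at absolute zero, its zero-point energy; two molecules made from one have fewer vibrations together than the one had.

Taking every class together, over 8,144 computed steps in which one molecule becomes two, none larger than 24 non-hydrogen atoms, the middle one of the corrections is -3.8 kcal/mol; four in five stay between -5.0 kcal/mol and -2.4 kcal/mol; for a step whose class is not counted, that gives: electronic reaction energy less 3.8 kcal/mol, margin 1.4 kcal/mol.

The 242 steps counted for this class have their median correction at -3.8 kcal/mol, and four in five of the corrections lie between -4.4 kcal/mol and -3.0 kcal/mol; this step's own correction lies inside that range.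

The class's rule gives a further step's reaction energy with zero-point energy as its electronic reaction energy less 3.8 kcal/mol, give or take 0.8 kcal/mol, that range's farthest reach from its median; it is the correction's spread that the margin measures: how accurate the reaction energy is at this level is another matter.

Worked on this step, the rule by the count of molecules gives 11.6 kcal/mol; computed: 11.2 kcal/mol; 0.4 kcal/mol apart, inside the count's margin of 1.4 kcal/mol.

By the class's rule the estimate is 15.4 kcal/mol less 3.8 kcal/mol, or 11.6 kcal/mol: a gap of 0.4 kcal/mol to the computed 11.2 kcal/mol, inside that rule's margin of 0.8 kcal/mol; here the two rules come equally near.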